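`C[N:8]=[N+:3]=[N-:9].CCOC[C:5]#[CH:7]>>CCOC[c:5]1[n:9][n:3][n:8](C)[cH:7]1`

`C=CC[N:8]=[N+:3]=[N-:9].CCOC[C:5]#[CH:7]>>C=CC[n:8]1[n:3][n:9][c:5](COCC)[cH:7]1`

The two reactions shown share their class: either one, taken from left to right as drawn, is a 1,3-dipolar cycloaddition of an azide to an alkyne.

The single change between the two structures is the group on N8: a methyl group in the methyl member, an allyl group in the allyl member. On the left-hand side of each reaction stand two separate molecules: the azide, with its nitrogen chain N8, N3, N9, and the alkyne, whose triple bond C7-C5 carries a hydrogen on C7 and an ethoxymethyl group on C5. On the right-hand side stands one molecule, built around a five-membered ring of N8, N3, N9, C5 and C7. Two bonds exist only on the right-hand side: N8-C7 and N9-C5 form, and these close the ring. Gone are the triple bond between C7 and C5 and the two double bonds of the azide chain as drawn; those three atom pairs remain neighbours in the ring. The changed group stands directly on N8 on both sides, and N8 is an atom that gains a bond, the one to C7. In the allyl member, the carbon-carbon double bond of the group lies one methylene carbon away from N8.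

Structures are not part of the comparison: reactants and products are those of B3LYP-D3(BJ)/def2-SVP, and so are the harmonic frequencies; the reaction energies compared come from the single level B3LYP-D3(BJ)/def2-SVP, for the gas phase; either member's reaction energy is a difference between the separate, relaxed molecules of the two sides: right-hand side less left-hand side; a difference of 1.0 kcal/mol or less is too close to call; above that, the lower reaction energy is the more negative or less positive one; free energy is meant at 298.15 K, with each molecule as an ideal gas at 1 atm; a product that is one molecule has less free motion than the two reactants had, and only the free energy counts that loss of entropy.

The reaction energies in electronic energy are -76.8 kcal/mol (the methyl member) and -76.2 kcal/mol (the allyl member); the two differ by 0.6 kcal/mol: too close to call.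

The methyl member's reaction energy in free energy amounts to -59.3 kcal/mol, the allyl member's to -58.0 kcal/mol: the methyl member is lower in reaction energy by 1.3 kcal/mol.

The difference, the allyl member's reaction energy less the methyl member's, is itself a reaction energy: that of a formal exchange, the allyl member's reaction run forwards and the methyl member's run backwards.

As the kind of energy changes, the methyl member's reaction energy shifts by +17.5 kcal/mol, the allyl member's by +18.2 kcal/mol; that takes the difference from +0.6 kcal/mol to +1.3 kcal/mol: a change of 0.7 kcal/mol.

The count for this class covers 420 pairs built from 327 reactions: the median shift of a reaction energy is 18.2 kcal/mol in size, the median change of a difference 0.4 kcal/mol; eight in ten differences change by 0.8 kcal/mol or less; a lower member can be named in electronic energy in 264 pairs: in free energy the same member is lower in 225, the other in none, and the call is too close in 39; this pair was itself counted.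

If the pair is a new one of this class, carry the difference in electronic energy over unchanged; eight times out of ten the difference in free energy lies within 0.8 kcal/mol of that; in 225 of the 264 ranked pairs the lower member stays the same; for a single reaction energy the median shift is 18.2 kcal/mol, two times the difference's 0.4 kcal/mol or more; whether the harmonic treatment is right in itself, these counts do not say.

For this pair the rule is off by 0.7 kcal/mol, a miss within the 0.8 kcal/mol that covers eight pairs in ten; the call is too close in electronic energy; in free energy the lower reaction energy belongs to the methyl member.

How often such an estimate holds was counted on some computed cases of the class; for further cases it may hold less often.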